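Notes to self on this one. The forecaster had the structures, the bonds that change, the level and the medium in front of it, and it could see no number of the calculation: no energy, no length, no charge. The reaction as drawn is `[CH:7]#[N+:6][NH-:8].C[Si](C)(C)OC[C:5]#[CH:9]>>C[Si](C)(C)OC[c:5]1[cH:7][n:6][nH:8][cH:9]1`. The step drawn here, read from left to right, is a 1,3-dipolar cycloaddition of a nitrile imine to an alkyne. By the labels, partner A is `[CH:7]#[N+:6][NH-:8]`, which bears N6, C7 and N8, and partner B is `[CH:9]#[C:5]CO[Si](C)(C)C`, which bears C5 and C9.

Reading the drawing: partner A is an open chain with N6 in the middle and a triple bond between C7 and N6. C7 and N8 each carry one hydrogen, N6 carries the formal positive charge and N8 the formal negative charge. In partner B, C5 and C9 share the triple bond, C9 carries one hydrogen and C5 carries the silyloxymethyl group. Two bonds form, C7-C5 and N8-C9, and they close a ring of five atoms: C5, C7, N6, N8 and C9. The silyloxymethyl group stays on C5 throughout.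

The forecaster began with the barrier. It reasoned that the parent dipole had no stabilising substituents on either end. It judged the alkyne essentially unactivated because its silyloxy group stood one carbon away from the triple bond. It concluded that the intrinsic reactivity of the dipole should dominate and that the barrier above the complex should be low. A carbon-carbon bond would normally be the more advanced one, but the forecaster thought the substituted carbon C5 would partly even things out. It expected two forming bonds of similar length and a marginally shorter C7-C5. Both should be long compared with the final bonds. The forecaster expected an early transition state because the barrier should be low and the ring closure strongly exothermic.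

Now the calculation. The setting, unless another is named: electronic energy with zero-point energy, B3LYP-D3(BJ)/def2-TZVP//B3LYP-D3(BJ)/def2-SVP, the gas phase, with a barrier measured from the complex of the two partners. Start with the frontier orbitals. Partner A brings the HOMO of partner A at -6.5 eV at B3LYP-D3(BJ)/def2-SVP and the LUMO of partner A at -0.7 eV at B3LYP-D3(BJ)/def2-SVP. Partner B brings the HOMO of partner B at -7.3 eV at B3LYP-D3(BJ)/def2-SVP and the LUMO of partner B at 0.5 eV at B3LYP-D3(BJ)/def2-SVP. Pairing them across, the gap from the HOMO of partner B to the LUMO of partner A at B3LYP-D3(BJ)/def2-SVP, 6.6 eV, is smaller than the gap from the HOMO of partner A to the LUMO of partner B at B3LYP-D3(BJ)/def2-SVP, 7.0 eV.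

The saddle point carries a single imaginary frequency of 402i cm-1. What does it cost the two molecules to get into that shape? The electronic distortion energy of partner A at B3LYP-D3(BJ)/def2-SVP in the gas phase, 10.8 kcal/mol, is larger than that of partner B, 5.4 kcal/mol. Then comes an electronic interaction energy of -13.1 kcal/mol between the two distorted partners at the transition state at B3LYP-D3(BJ)/def2-SVP in the gas phase. The whole step comes with a reaction energy of -91.3 kcal/mol at B3LYP-D3(BJ)/def2-TZVP//B3LYP-D3(BJ)/def2-SVP in the gas phase, in electronic energy with zero-point energy, between the minima at the two ends of the path.

How high is the climb from the complex? In the calculation, one set of structures, the saddle point and the minima on both sides as optimised at B3LYP-D3(BJ)/def2-SVP, gives a barrier in electronic energy with zero-point energy above the complex of the two partners in the gas phase of 11.6 kcal/mol at B3LYP-D3(BJ)/def2-SVP, 11.8 kcal/mol at M06-2X/6-31G(d), 13.6 kcal/mol at ωB97X-D/def2-SVP, 14.0 kcal/mol at ωB97X-D/def2-TZVP and 11.7 kcal/mol at B3LYP-D3(BJ)/def2-TZVP. The blind forecast of 11.0 kcal/mol for the barrier in electronic energy with zero-point energy above the complex of the two partners at B3LYP-D3(BJ)/def2-TZVP//B3LYP-D3(BJ)/def2-SVP in the gas phase came out 0.7 kcal/mol too low, which counts as a hit.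

On to the geometry of the saddle point. The optimised structure has C7-C5 at 2.29 Å at the transition state. The forecast of 2.24 Å for C7-C5 came out 0.05 Å too short, which counts as a hit. For the nitrogen-carbon contact, the same structure has N8-C9 at 2.44 Å. The forecast of 2.32 Å for N8-C9 came out 0.12 Å too short, which counts as a hit. For scale, the path ends with C7-C5 at 1.42 Å at the product end of the path and N8-C9 at 1.36 Å. On the motion across the saddle, C7-C5 makes up 69% of the stretching of the two forming bonds in the imaginary mode, and N8-C9 makes up 31% of the stretching of the two forming bonds in the imaginary mode.

Now the electrons. Charges are IAO charges and bond orders are Wiberg bond orders in the IAO basis, at B3LYP-D3(BJ)/def2-SVP. The forming bonds show C7-C5 with a bond order of 0.23 at the transition state and N8-C9 with a bond order of 0.20. Among the older bonds, the saddle point keeps N6-N8 with a bond order of 1.49, C7-N6 with a bond order of 2.14 and C5-C9 with a bond order of 2.63. Between the two molecules, partner A has given up 0.04 e of charge at the transition state, and partner B has taken up 0.04 e of charge at the transition state.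

How far have the forming bonds come? C7-C5 has made 18% of its change in bond order at the transition state, and N8-C9 has made 16% of its change in bond order. On average the two forming bonds stand at 17% of their change in bond order, with a synchronicity of 0.94 at the transition state. Along the path the bonds change in one stage. The blind forecast that the transition state would be early holds: this is an early transition state.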